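`c1ccc([C:10]2=[CH:11][C@H:6]3[CH:2]=[CH:3][C@@H:1]2[CH2:5][CH2:4]3)nc1>>c1ccc(-[c:10]2[cH:1][cH:3][cH:2][cH:6][cH:11]2)nc1.[CH2:5]=[CH2:4]`

`c1coc([C:10]2=[CH:11][C@@H:6]3[CH:2]=[CH:3][C@H:1]2[CH2:5][CH2:4]3)c1>>c1coc(-[c:10]2[cH:1][cH:3][cH:2][cH:6][cH:11]2)c1.[CH2:5]=[CH2:4]`

Read from left to right, both reactions drawn here are of one class: each is a retro-Diels-Alder loss of an alkene from a bicyclooctadiene to an arene.

Same in both: the core, a bicyclooctadiene with bridgeheads C1 and C6 and three bridges between them. C5 and C4 make up the saturated bridge, C3 and C2 one alkene bridge, C10 and C11 the other. The bond changes are shared too, so I note them once for both: C1-C5 breaks and C6-C4 breaks, and no bond forms between atoms that were apart. C4-C5 rises to a double bond, and that bridge leaves as ethene. What remains, C1, C3, C2, C6, C11 and C10, is the new benzene ring: C1-C3, C1-C10, C2-C6 and C6-C11 gain double-bond character, and the drawn double bonds C3-C2 and C11-C10 turn into ring bonds of the arene.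

The one change sits on C10. The 2-pyridyl member carries its group there, bound through the ring carbon beside the ring nitrogen; the 2-furyl member carries its group there, bound through the ring carbon beside the ring oxygen. C10 keeps all its neighbours as drawn; it is bonded to C1, so the group sits next to an atom that loses a bond. Products: ethene in both, plus the benzene ring still bearing its 2-pyridyl or 2-furyl group at C10.

No structure is optimised anew in the solvent model: the geometries are the gas-phase ones; the kind of energy and the level stay the same throughout: electronic energy, at B3LYP-D3(BJ)/def2-SVP; the zero of both barriers is the reactant at its lowest located minimum; a gap is called only where it is larger than 1.0 kcal/mol.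

In the gas phase the calculation gives 29.0 kcal/mol for the 2-pyridyl member and 30.3 kcal/mol for the 2-furyl member; the 2-pyridyl member's is the lower by 1.3 kcal/mol.

In a conductor-like polarizable continuum model of toluene the barrier is 28.8 kcal/mol for the 2-pyridyl member and 30.1 kcal/mol for the 2-furyl member: the two lie 1.3 kcal/mol apart, and the 2-pyridyl member has the lower barrier.

The barriers move by -0.2 kcal/mol for the 2-pyridyl member and by -0.2 kcal/mol for the 2-furyl member between the gas phase and the conductor-like model of toluene; the gap, the 2-furyl member's barrier less the 2-pyridyl member's, stays at +1.3 kcal/mol: unchanged to the tenth.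

With 131 pairs of 111 reactions of this class counted, a gap moves by 0.2 kcal/mol in the median where a barrier moves by 0.3 kcal/mol (sizes alone), and by 0.5 kcal/mol or less in eight pairs of ten; of the 62 pairs whose gap is called in the gas phase, the order in the conductor-like model of toluene is the same in 60, the reverse in none and too close to call in 2; this pair is one of those counted.

With a further pair of the class in view, the estimate of the gap in the conductor-like model of toluene is the gap in the gas phase, to within 0.5 kcal/mol in eight cases of ten; a single barrier moves further, though by less than twice as much: 0.3 kcal/mol in the median against 0.2 kcal/mol; how true the continuum model is lies outside these numbers.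

With 0.0 kcal/mol, the move of this pair's gap lies within the allowance of 0.5 kcal/mol; the order of the two holds, with the 2-pyridyl member the lower in the gas phase as in the conductor-like model of toluene.

How often such an estimate holds was counted on some computed cases of the class; for further cases it may hold less often.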